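`c1(ccccc1)N1C[CH2:6][N:4]([C:2](=[O:1])[CH2:7][CH2:3][C@@]2(c3ccccc3)C(NC(=O)N2)=O)[CH2:5]C1(C)C`

The part that moves is the bond between carbonyl carbon C2 and ring nitrogen N4, where a piperazine carries its acyl chain: `c1(ccccc1)N1C[CH2:6][N:4]([C:2](=[O:1])[CH2:7][CH2:3][C@@]2(c3ccccc3)C(NC(=O)N2)=O)[CH2:5]C1(C)C`

The motion is a turn around the carbon-nitrogen bond of a tertiary amide. The ring holds a carbon with a pair of methyl groups beside C5 and a nitrogen bearing a phenyl group, while the chain from C2 runs through C7 and C3 to a hydantoin that carries a second phenyl group. The origin of both geometries and energies is OrbMol v2 (a neural network potential).

The forecaster had the structures, the kind of step and a remark on the starting form, and no number. It read the step as an ordinary amide rotation, in which conjugation between the nitrogen lone pair and the carbonyl is lost at the saddle, and it reasoned that in the gas phase nothing around the molecule would stabilise the polar form, which would keep the barrier down. It then weighed the ring arms: C5 sits beside the carbon with the methyl groups and is bulkier, C6 is a plain methylene, and with C5 on the oxygen side the bulkier arm stays away from C7, so the end state should lie a little higher. It judged the crowding too remote to move the barrier much, with any relief of strain at the saddle offset by starting from the better rotamer. It also allowed that the flexible chain might let a hydrogen on a hydantoin nitrogen reach O1 in the minimum, a contact that would weaken at the saddle and add a little to the barrier. Finally it pictured N4 pyramidalising at the saddle and the axis stretching toward a single bond.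

Barriers count from the starting minimum, as gas-phase electronic energy. The calculation gives the step a barrier of 16.8 kcal/mol. A single starting conformer underlies the barrier. For the barrier the forecast stood at 16.5 kcal/mol, 0.3 kcal/mol too low. The end minus the start comes to -0.1 kcal/mol, and the two count as level. C5 and C6 trade places: C5 is on the side of O1 in the form it leaves, C6 in the form it reaches. The torsion angle O1-C2-N4-C5 runs from about -5° through 66° at the transition state to about 180°. The dihedral angle O1-C2-N4-C6 reads -56° in the transition state, against about -165° in the form it leaves and about -5° in the form it reaches. At the transition state both groups on N4 lean toward O1, one on each face of the carbonyl plane. C2-N4 passes from 1.36 Å through 1.44 Å at the saddle to 1.36 Å. The forecast of 1.45 Å for the axis at the saddle point was 0.01 Å too long. The sum of the three bond angles at N4 reads about 330° at the saddle, against 358° in the form it leaves and 360° in the form it reaches. Just one of the two paths over the top was calculated. In the form it leaves C2-O1 is 1.23 Å, at the transition state 1.21 Å, in the form it reaches 1.22 Å. C2-C7 is 1.52 Å in the form it leaves, 1.51 Å in the transition structure and 1.52 Å in the form it reaches. The group joined through C2-C7 turns as well. The dihedral angle N4-C2-C7-C3 reads -165° at the saddle, against about -120° in the form it leaves and about -165° in the form it reaches. OrbMol v2 approximates ωB97M-V in def2-TZVPD.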